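Student: Which bonds change when this molecule rearranges, and how high is the barrier of the step?

Tutor: Begin with the groups as drawn in `C[O:5][C@H:2](O)[CH2:1][O:9]N>>C[O:5][CH2:1][C@H:2](O)[O:9]N`: C2 carries a hydroxyl group, one hydrogen and the methoxy oxygen O5, and its neighbour C1, a methylene carbon, carries O9, which in turn carries an amino group. The bonds that change in this step: two carbon-oxygen bonds form and two carbon-oxygen bonds break; the members of its class, steps that start from one molecule, drawn from two public data sets and recomputed here, share this pattern. Membership goes by the changing bonds and by which of them share an atom, not by what else the molecule bears; the largest member has 9 non-hydrogen atoms.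

Now take the reactant atom by atom. C2 is a hemiacetal carbon and a stereocentre as drawn, with two oxygens on it, and C1 has one oxygen, O9. Count the links between the reacting atoms: O5 stands one bond from C2 and two bonds from C1, and O9 stands one bond from C1 and two bonds from C2. Each oxygen therefore has a carbon it is bonded to and a carbon one atom further on. In the step, C2-O5 breaks and C1-O9 breaks; C2-O9 forms and C1-O5 forms. At the saddle point the reacting atoms form a ring of four atoms, in the order C1, O5, C2, O9. In the product, `C[O:5][CH2:1][C@H:2](O)[O:9]N`, C1 now bears the methoxy group through O5, and C2 now bears O9 with its amino group beside the hydroxyl group and the hydrogen.

The two barriers are taken from the minimum at the reactant end of the path; one level serves throughout, B3LYP-D3(BJ)/def2-SVP, for geometries and harmonic frequencies too; free energies are for an ideal gas at 1 atm, 298.15 K; in this class one molecule passes through the saddle point. From electronic to Gibbs free energy a barrier adds three changes: zero-point energy, thermal enthalpy, and entropy times minus the temperature. For this step the calculation gives 77.9 kcal/mol in electronic energy and 74.6 kcal/mol in free energy: its correction is -3.3 kcal/mol. -0.1 kcal/mol is the entropy term by itself: translation and nearly all rotation of the single molecule carry through to the saddle point unchanged. In the 127 steps counted for this class the median correction is -3.5 kcal/mol, four in five from -4.9 kcal/mol to -2.6 kcal/mol; this step's correction lies inside that range. To estimate a further step of this class, take 3.5 kcal/mol off its electronic barrier and expect to be within 1.4 kcal/mol, as for at least four in five counted steps. The rule's answer for this step is 74.4 kcal/mol, the calculated barrier 74.6 kcal/mol; they part by 0.2 kcal/mol: inside the margin.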